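`[Pd+:6]<-1([CH2:3][CH2:4]c2c(O)ccc(NC(=O)c3ccc4c([nH]nc4)c3)c2)<-[P:2](CC[P:1]1(C(C)C)C(C)C)(C(C)C)C(C)C`

P1, P2 and C3 sit next to Pd6, and you ask what those neighbours cost H4 on its way to the metal. C3 leads on to C4, which carries H4 and an aryl ring with a hydroxyl group and an amide arm ending in an indazole.

`[Pd+:6]<-1([CH2:3][CH2:4]c2c(O)ccc(NC(=O)c3ccc4c([nH]nc4)c3)c2)<-[P:2](CC[P:1]1(C(C)C)C(C)C)(C(C)C)C(C)C>>[PdH+:6]<-1<-2(<-[CH:4](c3cc(NC(c4ccc5c([nH]nc5)c4)=O)ccc3O)=[CH2:3]2)<-[P:1](CC[P:2]1(C(C)C)C(C)C)(C(C)C)C(C)C`

At the start Pd6 carries bis(diisopropylphosphino)ethane. What happens here is the loss of a beta hydrogen from a cationic palladium alkyl to the metal. It is not drawn, but at the start H4 and C4 are already held by Pd6, an agostic contact. Geometries and energies rest on OrbMol v2, which is a neural network potential. In the drawing Pd6-H4 forms while C4-H4 breaks; C4 joins Pd6 as part of the bound alkene. The whole is a singly charged cation, taken without a counterion.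

The forecaster saw the drawing, the type of step and a note on the start, and no number. It reasoned that the side-on hold of C4-H4 on the cationic metal had already done much of the bond-breaking work in the minimum, leaving a short slide of H4 from carbon to metal while C3 and C4 turned towards a side-on alkene, and it took the barrier to be small. It judged that the electron-rich diphosphine favoured the hydride, though the hydride would sit opposite a strongly donating phosphorus at some cost, and that the isopropyl groups would crowd the aryl group only modestly as the new alkene could tilt. It thought that C4, being benzylic, held its hydrogen weakly and that the ring would conjugate with the growing double bond, with the ortho hydroxyl adding donation to trim the barrier a little. It gave the remote amide and indazole little role beyond polarisation, and it allowed that the ring might also settle the start by touching the cationic metal, offsetting part of the gain. It pictured a somewhat late saddle point, with Pd6-H4 almost a full hydride bond and C4-H4 largely broken.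

Now for the calculation. OrbMol v2 imitates ωB97M-V/def2-TZVPD, and a small network trained at this level on similar steps corrected the electronic energies. At the start C3 stands across Pd6 from P2, at the end the former H4 from P1; rearranged forms were left out. Gas-phase electronic energy is meant, measured from the first minimum. The step takes a climb of 4.3 kcal/mol to the saddle point. A single starting conformer stands behind the barrier. The guess of 5.5 kcal/mol for the barrier lay 1.2 kcal/mol too high. The end minus the start is 0.5 kcal/mol, too little to call one the lower.

Follow the hydrogen first. At the start C4-H4 is 1.19 Å, at the saddle point 1.68 Å, and the guess for C4-H4 in the transition state, 1.55 Å, ended up 0.13 Å too short. Pd6-H4 is 1.59 Å at the transition state and 1.57 Å at the end, and on Pd6-H4 at the transition state the forecaster said 1.61 Å, which is 0.02 Å too long.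

Then watch the carbons that stay on the metal. At the start Pd6-C4 is 2.34 Å, at the saddle point 2.29 Å, and Pd6-C3 runs from 2.04 Å through 2.15 Å at the saddle to 2.30 Å. C3-C4 runs from 1.50 Å at the start to 1.41 Å at the saddle and to 1.37 Å at the end.

The phosphorus atoms answer across the metal. At the transition state Pd6-P1 is 2.32 Å; it is 2.25 Å at the start and 2.36 Å at the end, and Pd6-P2 is 2.34 Å at the start, 2.28 Å at the transition state and 2.24 Å at the end. The angle C3-Pd6-P1 is 100° at the start, 102° in the transition state and 94° at the end.

Keep the limits of these figures in view. Zero-point energy is missing from the electronic energies, and a hydrogen moves in this step. The earlier and later steps of the cycle were not calculated.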